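The step is drawn as `O(C[CH:1]=[CH2:4])c1[c:8]c(C[C@H]([C@@H](C)Cc2cc(O)c(O)cc2Br)C)c(cc1O)Br>>[C@H](Cc1[c:8]2[C@H:1]([CH2:4])COc2c(cc1Br)O)(C)[C@H](Cc1cc(c(O)cc1Br)O)C`. One bond has to be made, C1-C8, and the drawing shows no bond that has to be broken. C4-C1 becomes single. As drawn, the step is a five-membered ring closure by an aryl radical onto an allyl group.

In the reactant, C8 is the ring carbon that bears the unpaired electron, and C1 and C4 are the two alkene carbons of the allyl group. The third allyl carbon is joined through oxygen to the ring carbon next to C8. The other neighbour of C8 carries the alkyl chain. In the product, C1 is bonded to C8, and the unpaired electron stands on C4, a methylene carbon. How close do C1 and C8 come at the transition state, and what length does C4-C1 have there?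

The alkene bond enters with a C4-C1 distance of 1.32 Å at the reactant end. The calculation places the reacting carbons at the transition state with C1-C8 at 2.26 Å in the transition state and C4-C1 measuring 1.35 Å in the transition structure. The optimised product structure has C1-C8 measuring 1.53 Å at the product end and C4-C1 measuring 1.48 Å at the end of the path.

How high is the barrier, and where does the step finish? A neural network potential named OrbMol v2 supplied both geometries and energies. For the energies, gas-phase free energy (low modes treated after Grimme, 298 K, 1 atm) is meant, measured from the minimum on the reactant side. The ring closure has a barrier of 4.4 kcal/mol. The calculation gives the step a -27.3 kcal/mol reaction energy between the path's two minima. The path was traced from one initial conformer. The potential was built to copy ωB97M-V/def2-TZVPD.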